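How high is the barrier between this aryl radical and its ring-closed product?

The reaction as drawn, labels on the reacting atoms: `c1c2S(N(C(=C(c2cc(c1)Cl)C(N(C[CH:3]=[CH2:1])c1[c:2]cc(cc1Br)Br)=O)O)C)(=O)=O>>[C@@H:3]1([CH2:1])[c:2]2cc(cc(Br)c2N(C(=O)C2c3c(ccc(Cl)c3)S(N(C=2O)C)(=O)=O)C1)Br`

The drawing shows a closure of a five-membered ring by an aryl radical at an allyl group.

Reading the drawing, for later me. C2 is the radical carbon of the aryl ring, and it sits next to the ring carbon that bears the amide nitrogen. On that same ring, bromines stand at the other position next to the nitrogen-bearing carbon and at the position opposite it. The nitrogen also carries the allyl group, whose alkene carbons are C3, the inner one, and C1, the terminal methylene. Its third substituent is an acyl group, and the ring attached there, with its hydroxyl, sulfonyl group, methylated nitrogen and chlorine, is drawn the same on both sides of the arrow.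

One bond forms: C3-C2. Nothing breaks as drawn. C1-C3 becomes a single bond, and C1 is the radical carbon in the product as drawn. The product has a new five-membered ring that holds the amide nitrogen.

Two questions on geometry. How far apart are C3 and C2 in the transition structure? And how far has C1-C3 moved off its length in the reactant?

The optimised transition state has C3-C2 of length 2.35 Å at the saddle, beside a C1-C3 length of 1.34 Å at the saddle. The flanking structures have a C1-C3 length of 1.32 Å at the path's start and C1-C3 at 1.49 Å at the path's product end. The new bond itself shows C3-C2 at 1.52 Å at the product end.

Now the energies. Values are gas-phase electronic energy, measured from the minimum on the reactant side. Structures and energies were computed with the neural network potential OrbMol v2.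

The step faces a 3.2 kcal/mol barrier. And the product against the reactant? The calculation gives a reaction energy of -34.9 kcal/mol between the path's two minima. One starting conformer underlies the barrier. The potential approximates ωB97M-V/def2-TZVPD.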